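Which bonds does the step `[CH:6]#[N+:1][NH-:4].Fc1cc(F)cc([C:8]#[N:7])c1>>Fc1cc(F)cc(-[c:8]2[nH:4][n:1][cH:6][n:7]2)c1` make and break, and what barrier does the calculation give for it? The step drawn here, read from left to right, is a 1,3-dipolar cycloaddition of a nitrile imine to a cyano group. The bonds to be made are C6-N7 and N4-C8, and the drawing breaks none. C6-N1 is a triple bond in the nitrile imine and a double bond in the product; N7-C8 is a triple bond in the cyano group and a double bond in the product. In the nitrile imine, C6 carries one hydrogen, N1 carries the positive formal charge, and N4, singly bonded to N1, carries the negative formal charge and one hydrogen. The second molecule is a benzonitrile: C8 is the cyano carbon, attached to a benzene ring with two fluorine atoms, each meta to that attachment, and N7 is the terminal cyano nitrogen. The product is a triazole, a five-membered ring running C8, N4, N1, C6, N7 and back to C8; it is neutral as drawn, with hydrogens on N4 and C6 and the difluorophenyl group on C8. The barriers told here are electronic energies, all at B3LYP-D3(BJ)/def2-SVP; every structure stays as optimised in the gas phase; a solvent model changes the energy alone; the zero of every barrier is the separated molecules. This step's barrier is 5.6 kcal/mol in the gas phase and 10.1 kcal/mol in a conductor-like polarizable continuum model of acetonitrile, and the shift is +4.5 kcal/mol. Among the steps counted for the class, 48 in all, the same change of medium shifts the barrier by +3.7 kcal/mol in the median, and by +2.2 kcal/mol to +4.7 kcal/mol in eight of ten; this step, itself counted, lies within that span. If a further step of this class is in question, the class's rule gives that step's barrier in the conductor-like model of acetonitrile as the one in the gas phase plus 3.7 kcal/mol, plus or minus 1.5 kcal/mol, the farthest that the span runs from its median; the margin is as wide as the shift scatters in the class and says nothing of a model's accuracy. Taking this step as the case, 5.6 kcal/mol plus 3.7 kcal/mol is 9.3 kcal/mol; computed in the conductor-like model of acetonitrile, the barrier is 10.1 kcal/mol; the two lie 0.8 kcal/mol apart, inside the margin; with nothing added the gap would be 4.5 kcal/mol.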